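Start with what sits on the reacting atoms. The diene `[CH2:2]=[CH:9]/[CH:3]=[CH:1]/F` carries a fluorine on C1, and its other end, C2, is a plain methylene. The partner `[O:6]=[CH:8]c1ccc(F)cc1` is an aldehyde whose carbonyl carbon C8 bears a para-fluorophenyl ring, with O6 as the carbonyl oxygen. Two bonds form: C1-C8 is a new bond between carbons, and C2-O6 closes the ring. C3-C9 rises to a double bond. C1-C3 drops to a single bond, C9-C2 drops to a single bond, and C8-O6 drops to a single bond. The product `Fc1ccc([C@H]2OCC=C[C@@H]2F)cc1` has a ring of six atoms holding one oxygen, with the fluorine and the aryl group on neighbouring carbons. At the saddle point the reacting atoms form a ring of six atoms, and the shape is exo.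

The forecaster reasoned that a carbonyl group without a catalyst is a poor partner for a diene. It thought that the fluorine on C1 would give no great acceleration, and that the aryl group would help only slightly. The barrier was therefore expected to lie where uncatalysed carbonyl cycloadditions sit. For the reaction energy, the forecaster argued that giving up a strong carbon-oxygen double bond would pay back less than an all-carbon case. It reasoned also that the diene and the aryl group would each give up some conjugation, so it expected a moderate release of energy.

A convention is needed to put figures on this: the level is ωB97M-V/def2-TZVP//B3LYP-D3(BJ)/def2-SVP in the gas phase and the energies are given in electronic energy, unless something else is named; a barrier is counted from the separated molecules. For this saddle point the calculation finds a barrier in electronic energy above the separated molecules at ωB97M-V/def2-TZVP//B3LYP-D3(BJ)/def2-SVP in the gas phase that comes to 28.5 kcal/mol. On the height of the climb, the blind forecast of 28.0 kcal/mol for the barrier in electronic energy above the separated molecules at ωB97M-V/def2-TZVP//B3LYP-D3(BJ)/def2-SVP in the gas phase lies 0.5 kcal/mol under the calculated value and counts as a hit. The blind forecast of -16.0 kcal/mol for the reaction energy in electronic energy between the separate, relaxed molecules of the two sides at ωB97M-V/def2-TZVP//B3LYP-D3(BJ)/def2-SVP in the gas phase lies 7.9 kcal/mol over the calculated value.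

That same saddle point can be quoted in other kinds of energy. As a start, going from electronic energy to electronic energy with zero-point energy at B3LYP-D3(BJ)/def2-SVP in the gas phase raises the barrier, counted from the separated molecules, by 1.8 kcal/mol. The enthalpy of activation is the heat content of the transition state minus that of the starting molecules, thermal energy included. Next, going from electronic energy to enthalpy at B3LYP-D3(BJ)/def2-SVP in the gas phase moves the barrier, counted from the separated molecules, by 0.8 kcal/mol, which counts as about the same. The free energy is a different matter: going from electronic energy to free energy (harmonic, 1 atm) at B3LYP-D3(BJ)/def2-SVP in the gas phase raises the barrier, counted from the separated molecules, by 15.1 kcal/mol. With the low modes handled after Grimme, going from electronic energy to free energy (low modes after Grimme, 1 atm) at B3LYP-D3(BJ)/def2-SVP in the gas phase raises the barrier, counted from the separated molecules, by 15.9 kcal/mol. Changing the standard state of the harmonic value leaves a barrier in free energy (harmonic, 1 M) above the separated molecules at ωB97M-V/def2-TZVP//B3LYP-D3(BJ)/def2-SVP in the gas phase that comes to 41.6 kcal/mol.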